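`c1ccc([C:5]#[N+:7][S-:9])cc1.CC(C)(C)[C:4]#[CH:8]`

You have two bonds to make, C5-C8 and S9-C4, and you can read them straight off the reaction `c1ccc([C:5]#[N+:7][S-:9])cc1.CC(C)(C)[C:4]#[CH:8]>>CC(C)(C)[c:4]1[s:9][n:7][c:5](-c2ccccc2)[cH:8]1`. On the left, C5 carries the phenyl ring and is joined to N7, and N7 is joined to S9, with a formal plus on N7 and a formal minus on S9. In the alkyne, C4 carries the tert-butyl group and C8 carries the hydrogen. What closes? A five-membered ring of S9, N7, C5, C8 and C4. Nothing has to break outright, while C5-N7 and C8-C4, triple bonds on the left, stand as ring bonds on the right. The step drawn here, read from left to right, is a 1,3-dipolar cycloaddition of a nitrile sulfide to an alkyne.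

The saddle point and the minima on both sides were optimised at B3LYP-D3(BJ)/def2-SVP, and each further level you meet today is a single point on those geometries. Two questions stand open. How high is the barrier at each level? And how far does the number differ from one level to another? One convention comes in here: what follows is electronic energy at B3LYP-D3(BJ)/def2-SVP in the gas phase, with each barrier counted from the separated molecules, wherever nothing else is named.

Start with the level of the geometry, where the step has a 6.6 kcal/mol barrier at B3LYP-D3(BJ)/def2-SVP in the gas phase, in electronic energy, above the separated molecules. The whole reaction comes with a -80.6 kcal/mol reaction energy at B3LYP-D3(BJ)/def2-SVP in the gas phase, in electronic energy, between the separate, relaxed molecules of the two sides.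

Now swap the basis set alone. What do you get? You get a 6.6 kcal/mol barrier at B3LYP-D3(BJ)/6-31G(d)//B3LYP-D3(BJ)/def2-SVP in the gas phase, in electronic energy, above the separated molecules. Beside that barrier stands a -80.7 kcal/mol reaction energy at B3LYP-D3(BJ)/6-31G(d)//B3LYP-D3(BJ)/def2-SVP in the gas phase, in electronic energy, between the separate, relaxed molecules of the two sides. Going from B3LYP-D3(BJ)/def2-SVP to B3LYP-D3(BJ)/6-31G(d)//B3LYP-D3(BJ)/def2-SVP, in electronic energy in the gas phase, moves the barrier, counted from the separated molecules, by 0.0 kcal/mol: the two values count as about the same.

Next, return to the basis set of the geometry and change the functional. The calculation now has a 6.2 kcal/mol barrier at PBE0-D3(BJ)/def2-SVP//B3LYP-D3(BJ)/def2-SVP in the gas phase, in electronic energy, above the separated molecules. With it comes a -91.2 kcal/mol reaction energy at PBE0-D3(BJ)/def2-SVP//B3LYP-D3(BJ)/def2-SVP in the gas phase, in electronic energy, between the separate, relaxed molecules of the two sides. Going from B3LYP-D3(BJ)/def2-SVP to PBE0-D3(BJ)/def2-SVP//B3LYP-D3(BJ)/def2-SVP, in electronic energy in the gas phase, moves the barrier, counted from the separated molecules, by 0.4 kcal/mol: the two values count as about the same.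

What about a third functional, on the basis set of the second level? There you find an 11.0 kcal/mol barrier at M06-2X/6-31G(d)//B3LYP-D3(BJ)/def2-SVP in the gas phase, in electronic energy, above the separated molecules. The reaction has a -82.5 kcal/mol reaction energy at M06-2X/6-31G(d)//B3LYP-D3(BJ)/def2-SVP in the gas phase, in electronic energy, between the separate, relaxed molecules of the two sides. Going from B3LYP-D3(BJ)/def2-SVP to M06-2X/6-31G(d)//B3LYP-D3(BJ)/def2-SVP, in electronic energy in the gas phase, raises the barrier, counted from the separated molecules, by 4.4 kcal/mol.

A fourth functional remains, and you take it on two basis sets. On the basis set of the geometry, the step has a 10.7 kcal/mol barrier at ωB97X-D/def2-SVP//B3LYP-D3(BJ)/def2-SVP in the gas phase, in electronic energy, above the separated molecules. Its partner is a -86.7 kcal/mol reaction energy at ωB97X-D/def2-SVP//B3LYP-D3(BJ)/def2-SVP in the gas phase, in electronic energy, between the separate, relaxed molecules of the two sides. Going from B3LYP-D3(BJ)/def2-SVP to ωB97X-D/def2-SVP//B3LYP-D3(BJ)/def2-SVP, in electronic energy in the gas phase, raises the barrier, counted from the separated molecules, by 4.1 kcal/mol.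

Hold that functional and change the basis set once again. Now you read a 13.5 kcal/mol barrier at ωB97X-D/def2-TZVP//B3LYP-D3(BJ)/def2-SVP in the gas phase, in electronic energy, above the separated molecules. The reaction comes with a -83.5 kcal/mol reaction energy at ωB97X-D/def2-TZVP//B3LYP-D3(BJ)/def2-SVP in the gas phase, in electronic energy, between the separate, relaxed molecules of the two sides. Going from B3LYP-D3(BJ)/def2-SVP to ωB97X-D/def2-TZVP//B3LYP-D3(BJ)/def2-SVP, in electronic energy in the gas phase, raises the barrier, counted from the separated molecules, by 6.9 kcal/mol.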